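As drawn, the step runs `C[C:2]#[N+:3][CH2-:6].O=[N+]([O-])c1ccc([C:4]#[CH:7])cc1>>C[C:2]1=[N:3][CH2:6][C:4](c2ccc([N+](=O)[O-])cc2)=[CH:7]1`. In this member C4 carries the 4-nitrophenyl group and C7, the terminal alkyne carbon, carries a hydrogen. The second member uses `[CH:7]#[C:4]C(C)C`, in which the isopropyl group stands on C4. The varied group sits directly on an atom that gains a bond. The second reactant, `[CH2-:6][N+:3]#[C:2]C`, is common to both members: C2 bears a methyl group, C6 is a methylene end, and N3 links them. The two bonds that form are C2-C7 and C6-C4. Each product holds a five-membered ring.

The forecaster pictured the methylene end as a nucleophilic terminus, with a filled orbital of the reactant feeding the empty orbital of the alkyne. It reasoned that anything lowering that empty orbital should lower the barrier. The forecaster argued that the nitro group on the aryl ring should pull electron density from the triple bond and drop that orbital substantially. It reasoned that the isopropyl group would donate weakly and offer no conjugation. The forecaster concluded that the 4-nitrophenyl member should have the lower barrier and that the gap should be clear.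

Unless the sentence names something else, read every energy as electronic energy at ωB97M-V/def2-TZVP on geometries from B3LYP-D3(BJ)/def2-SVP in the gas phase and every barrier as measured from the separated molecules. The blind forecast that the 4-nitrophenyl member would have the lower barrier holds: the barrier in electronic energy above the separated molecules at ωB97M-V/def2-TZVP//B3LYP-D3(BJ)/def2-SVP in the gas phase for the isopropyl member, 9.5 kcal/mol, is higher than that for the 4-nitrophenyl member, 5.8 kcal/mol. As to the size of that gap, the blind forecast of 4.5 kcal/mol for the gap by which the 4-nitrophenyl member would lie below the other, both barriers taken in electronic energy above the separated molecules at ωB97M-V/def2-TZVP//B3LYP-D3(BJ)/def2-SVP in the gas phase, came out 0.8 kcal/mol too large, which counts as a hit. With the group on C4 exchanged, the barrier in electronic energy above the separated molecules at ωB97M-V/def2-TZVP//B3LYP-D3(BJ)/def2-SVP in the gas phase of the isopropyl member lies 3.7 kcal/mol above that of the 4-nitrophenyl member.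

Now the transition states. The group stands on C4. The next bond to ask about is C6-C4. C6-C4 at the transition state of the 4-nitrophenyl member, 2.79 Å, is longer than that bond at the transition state of the isopropyl member, 2.53 Å. The other forming bond is C2-C7, at the terminal carbon. C2-C7 at the transition state of the isopropyl member, 2.45 Å, is longer than that bond at the transition state of the 4-nitrophenyl member, 2.32 Å. Inside the 4-nitrophenyl member, C6-C4 at the transition state of the 4-nitrophenyl member, 2.79 Å, is longer than C2-C7, 2.32 Å. Inside the isopropyl member, C2-C7 at the transition state of the isopropyl member, 2.45 Å, is shorter than C6-C4, 2.53 Å.

How evenly the two bonds change is a matter of bond order, and by bond order is meant the Wiberg bond order in the IAO basis, at B3LYP-D3(BJ)/def2-SVP. The synchronicity at the transition state of the isopropyl member, 0.97, is larger than that at the transition state of the 4-nitrophenyl member, 0.68. At the transition state of the isopropyl member, C6-C4 and C2-C7 are about equally far along. On the share of change made, the mean share of their change in bond order that the two forming bonds have made at the transition state of the 4-nitrophenyl member, 16%, and that at the transition state of the isopropyl member, 19%, are about the same, and the transition state is early in both members. The step ends at the product, and the reaction energy in electronic energy between the separate, relaxed molecules of the two sides at ωB97M-V/def2-TZVP//B3LYP-D3(BJ)/def2-SVP in the gas phase for the isopropyl member, -96.6 kcal/mol, is higher than that for the 4-nitrophenyl member, -98.0 kcal/mol.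

And does the C2-C7 distance at the transition state go along with the barrier here?

In this pair the lower barrier in electronic energy above the separated molecules at ωB97M-V/def2-TZVP//B3LYP-D3(BJ)/def2-SVP in the gas phase goes with the shorter C2-C7 distance at the transition state.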